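Which bonds change in the step `COC(=O)[C:4](C#N)=[N+:8]=[N-:9].C[CH:1]=[CH2:7]>>COC(=O)[C@:4]1(C#N)[N:8]=[N:9][CH2:7][C@@H:1]1C`, what stands at its reacting atoms, and what barrier does the calculation give for it?

The step drawn here, read from left to right, is a 1,3-dipolar cycloaddition of a diazo compound to an alkene.

Two bonds have to be made, C4-C1 and N9-C7, and no atom pair bonded on the left of the arrow comes apart on the right. C4-N8 drops to a single bond, and C1-C7 drops to a single bond. N8-N9 is drawn as a double bond on both sides of the arrow.

The diazo compound is `COC(=O)[C:4](C#N)=[N+:8]=[N-:9]`. Its chain of three atoms runs from C4 through N8 to the end atom N9. C4 bears no hydrogen; beyond the chain it carries a methyl ester group, bonded through the carbonyl carbon, and a cyano group, bonded through its carbon. As drawn, N8 holds a formal positive charge and N9 a formal negative charge. The alkene is `[CH2:7]=[CH:1]C`. Its C1 bears a methyl group and one hydrogen, and its C7 is the methylene end with two hydrogens. The pairing as drawn joins C4 to the methyl-bearing C1 and N9 to the methylene end C7.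

The product `COC(=O)[C@:4]1(C#N)[N:8]=[N:9][CH2:7][C@@H:1]1C` has a new ring of five atoms: C4, N8, N9, C7 and C1. In it C4 bears the ester group, the cyano group, N8 and C1, while C1 keeps its methyl group and hydrogen. N8 and N9 carry no formal charge, and C4 and C1 are drawn as stereocentres.

Electronic energies in the gas phase, barriers from the separated molecules; both levels on geometries from B3LYP-D3(BJ)/def2-SVP.

-1.4 kcal/mol: by so much this step's barrier moves from M06-2X/def2-TZVP, 22.2 kcal/mol, to ωB97M-V/def2-TZVP, 20.8 kcal/mol.

Of its class 633 steps are computed alike: for them that move has a median of -1.5 kcal/mol, and eight of ten lie between -2.0 kcal/mol and -0.9 kcal/mol: this step lies inside that span.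

Add the class's median to a barrier at M06-2X/def2-TZVP: in eight of ten or more of these steps the sum lay within 0.6 kcal/mol of the barrier at ωB97M-V/def2-TZVP; on a next step of the class allow for as much.

Tried on this step: 20.7 kcal/mol expected, 20.8 kcal/mol found at ωB97M-V/def2-TZVP: off by 0.1 kcal/mol, inside the allowance.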